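The question is which bonds change in `C[c:9]1[n:6][n:5][n:3](-c2ccc(F)cc2)[n:1]1>>C[C:9]#[N+:1][N-:3]c1ccc(F)cc1.[N:6]#[N:5]`, and how high the barrier of this step comes out in the calculation.

A methyl group sits on C9 and a fluorophenyl group sits on N3, with the fluorine para to the carbon bonded to N3. N1, N5 and N6 carry no substituent. The reactant `C[c:9]1[n:6][n:5][n:3](-c2ccc(F)cc2)[n:1]1` is a tetrazole, a ring of five atoms: one carbon and four nitrogens. Read round the ring, the sequence is C9, N6, N5, N3, N1, and N1 is bonded back to C9. The two substituted atoms are therefore separated by N1 alone on one side and by the pair N5 and N6 on the other.

Now the product side. The small product `[N:6]#[N:5]` holds N5 and N6 and nothing else. The other product, `C[C:9]#[N+:1][N-:3]c1ccc(F)cc1`, is a nitrile imine and holds C9, N1 and N3 as an open chain, with the methyl group on C9 at one end and the fluorophenyl group on N3 at the other. N1 bears a formal positive charge and N3 a formal negative charge. N1 has C9 and N3 as its neighbours on both sides of the arrow.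

Comparing the two sides, two ring bonds must break: C9-N6 and N3-N5. These are the two bonds that tie the pair N5 and N6 to the rest of the ring, so that pair leaves as a dinitrogen molecule. The methyl group and the fluorophenyl group take no part in any bond change, and their bonds to the chain are drawn the same on both sides.

Each number in a solvent rests on single points at the gas-phase geometries, in electronic energy at B3LYP-D3(BJ)/def2-SVP, and is set against the gas phase; the barrier is counted from the minimum at the reactant end of the path; up to 0.5 kcal/mol counts as about the same.

The calculation finds a barrier of 39.1 kcal/mol in the gas phase for this step.

The conductor-like model raises the barrier by 0.9 kcal/mol in acetonitrile and raises it by 0.6 kcal/mol in toluene.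

SMD raises the barrier by 1.7 kcal/mol in acetonitrile and raises it by 1.3 kcal/mol in toluene.

Between the conductor-like model and SMD the barrier differs most for acetonitrile: by 0.8 kcal/mol, SMD's being the higher.

Charges are IAO charges.

The labelled atoms are the ring atoms C9, N6, N5, N3 and N1 of the reactant as drawn: at them C9-N6 and N3-N5 break, while C9-N1 and N5-N6 rise to triple bonds.

Signs aside, the labelled atoms bear 0.50 e less charge at the transition state than at the reactant end of the path.

In every 100 steps computed alike whose labelled atoms bear over 0.10 e less charge, signs aside, at the transition state, acetonitrile in the conductor-like model lowers the barrier in 31, raises it in 33 and leaves it about the same in 36: this step belongs to the 33 with the higher barrier; in SMD acetonitrile raises this step's barrier.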